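The forecaster saw the two drawn structures, the bonds that change, the boat shape of the six-atom ring of reacting atoms, and the method by which the step was to be treated; it saw no energy, no distance and no bond order. The reactant is `Oc1ccc(/[CH:2]=[CH:1]/[CH2:4][O:8][CH:5]=[CH2:6])cc1` and the product is `Oc1ccc([C@H:2]([CH2:6][CH:5]=[O:8])[CH:1]=[CH2:4])cc1`. What can be read off these drawings is quickly told. An oxygen atom, O8, links an allyl unit (C4, C1, C2) to a vinyl unit (C5, C6). C2 carries the para-hydroxyphenyl ring. In the product O8 is the oxygen of an aldehyde, C2 has four single bonds, and C4 is the end of a vinyl group. To get there, C6-C2 forms and O8-C4 breaks. C5-O8 rises to a double bond, as does C4-C1. C6-C5 drops to a single bond, as does C1-C2.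

From these structures the forecaster reasoned toward four quantities. The forecaster argued that the aryl ring on C2 is conjugated with the neighbouring double bond in the reactant, and that giving up this conjugation should make the transition state costlier to reach. It reasoned further that the boat shape would bring unfavourable contacts between the vinyl ether carbons and the allyl carbons, so that the barrier should lie above that of a chair. On the geometry, the forecaster thought that the aryl ring could stabilise odd-electron or charge character arising on C2. The forecaster expected the carbon-oxygen bond to be stretched at the saddle point while the new carbon-carbon bond would still be long. The forecaster judged that bond breaking and bond making would both be partial, with the double bonds partway through their migration, and it concluded that the transition state would be central.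

The geometry of the optimised saddle point comes before any energy. For the new carbon-carbon contact the calculation finds C6-C2 measuring 2.49 Å at the transition state, to be set beside C6-C2 measuring 1.56 Å at the product end of the path. On this distance, the blind forecast of 2.35 Å for C6-C2 at the transition state came out 0.14 Å too short, which counts as a hit. The bond to oxygen starts with O8-C4 measuring 1.42 Å at the reactant end of the path, and the saddle point has O8-C4 measuring 2.08 Å at the transition state. The forecast of 2.15 Å for O8-C4 came out 0.07 Å too long, which counts as a hit.

Distances alone do not say how much bonding is left or already present, and for that a definition is needed: the bond orders are of Wiberg's kind, in the IAO basis and the charges are IAO charges, at B3LYP-D3(BJ)/def2-SVP. The optimised structure shows a bond order of 0.26 for C6-C2 at the transition state and a bond order of 0.31 for O8-C4. The four bonds of the ring that only change their order stand close to one another, with a bond order of 1.45 for C5-O8, a bond order of 1.49 for C4-C1 and a bond order of 1.50 for C6-C5; the remaining one shows a bond order of 1.42 for C1-C2. Expressed as progress, C6-C2 stands at 27% of its change in bond order, whereas O8-C4 stands at 67% of its change in bond order. In the sequence of events, along the path O8-C4 changes before C6-C2, and along the path the bonds change in one stage. The computed measure of this spread is a synchronicity of 0.57 at the transition state. The charges on the two atoms of the breaking bond can be followed as well: the analysis assigns -0.33 e on O8 at the reactant end of the path and -0.44 e on O8 at the transition state, and for the carbon partner -0.04 e on C4 at the reactant end of the path and -0.14 e on C4 at the transition state. For the position of the saddle point along the path the relevant figure is the mean: on average the two forming and breaking bonds stand at 47% of their change in bond order. Regarding that position, the blind forecast that the transition state would be central holds: the transition state is central.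

What remains is the energy, and its convention has to be fixed: the level is ωB97M-V/def2-TZVP//B3LYP-D3(BJ)/def2-SVP in the gas phase and the energies are given in electronic energy, unless something else is named; a barrier is counted from the minimum at the reactant end of the path. The step as a whole has a reaction energy of -11.6 kcal/mol in electronic energy between the minima at the two ends of the path at ωB97M-V/def2-TZVP//B3LYP-D3(BJ)/def2-SVP in the gas phase. The boat saddle point corresponds to a barrier in electronic energy above the minimum at the reactant end of the path at ωB97M-V/def2-TZVP//B3LYP-D3(BJ)/def2-SVP in the gas phase that comes to 36.8 kcal/mol. Against this value, the blind forecast of 33.0 kcal/mol for the barrier in electronic energy above the minimum at the reactant end of the path at ωB97M-V/def2-TZVP//B3LYP-D3(BJ)/def2-SVP in the gas phase came out 3.8 kcal/mol too low.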